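`C=CC[N+:3](=[CH2:2])[O-:4].C/[CH:6]=[CH:7]/C>>C=CC[N:3]1[CH2:2][C@@H:6](C)[C@H:7](C)[O:4]1`

`C=CC[N+:3](=[CH2:2])[O-:4].C/[CH:6]=[CH:7]/C(F)(F)F>>C=CC[N:3]1[CH2:2][C@@H:6](C)[C@H:7](C(F)(F)F)[O:4]1`

Read from left to right, both reactions drawn here are of one class: each is a 1,3-dipolar cycloaddition of a nitrone to an alkene.

One group separates the two drawings: the methyl member carries a methyl group on C7 of its alkene, and the trifluoromethyl member carries a trifluoromethyl group on that same atom. The nitrone is the same molecule in each reaction: a methylene carbon, C2, doubly bonded to N3, which bears a positive formal charge, an allyl group and the oxygen O4, which bears a negative formal charge. The alkene has C6 and C7 joined by a double bond, drawn trans, with a methyl group on C6 in both members. In both reactions two bonds form, C2-C6 and O4-C7, and no drawn bond breaks; C2-N3 drops to a single bond, and so does C6-C7. The varied group sits directly on an atom that gains a bond: C7 is one end of the new O4-C7 bond. The allyl group on N3 stands outside the reacting atoms, and its double bond is drawn alike on both sides of the arrow. Each product is a neutral isoxazolidine, a saturated ring of five atoms running N3, C2, C6, C7, O4, with the allyl group on N3 and a methyl group on C6; C7 keeps the group of its member.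

The two barriers have one kind of zero: the separated molecules; two barriers that lie 1.0 kcal/mol or less apart count as too close to call; the barriers are told in electronic energy, all of them at B3LYP-D3(BJ)/def2-SVP; the geometries come from the gas phase for both media.

The methyl member comes to a barrier of 9.6 kcal/mol in the gas phase, the trifluoromethyl member to one of 6.2 kcal/mol; the gap is 3.4 kcal/mol, and the lower barrier is the trifluoromethyl member's.

For the methyl member the barrier in a conductor-like polarizable continuum model of acetonitrile is 12.4 kcal/mol, for the trifluoromethyl member it is 9.2 kcal/mol; the trifluoromethyl member's is the lower by 3.2 kcal/mol.

Between the gas phase and the conductor-like model of acetonitrile the two barriers move by +2.8 kcal/mol (the methyl member) and +3.0 kcal/mol (the trifluoromethyl member); the gap, the trifluoromethyl member's barrier less the methyl member's, goes from -3.4 kcal/mol to -3.2 kcal/mol: a move of 0.2 kcal/mol.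

Among 161 counted pairs that 208 reactions of the class form, the sizes of the moves have these medians: 2.9 kcal/mol for a barrier, 0.4 kcal/mol for a gap; for eight of ten gaps the move is 1.0 kcal/mol or less; where the gap is called in the gas phase, in 97 pairs, the order holds in the conductor-like model of acetonitrile in 78, turns in 2 and is too close to call in 17; the count holds this pair too.

For a further pair of this class, the gap in the gas phase stands for the gap in the conductor-like model of acetonitrile, give or take 1.0 kcal/mol in eight cases of ten; a single barrier is another matter: its median move, 2.9 kcal/mol, is at least twice the gap's, 0.4 kcal/mol; these numbers are on the change of medium alone, not on how true the continuum model is.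

With 0.2 kcal/mol, the move of this pair's gap lies within the 1.0 kcal/mol that eight of ten keep; the order of the two holds, with the trifluoromethyl member the lower in the gas phase as in the conductor-like model of acetonitrile.

How often such an estimate holds was counted on some computed cases of the class; for further cases it may hold less often.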